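The bonds to be made and broken in `CC/[N:6]=[C:7](\C)[N:5](c1ccoc1)[C:8](C)=O>>CC[N:6](/[C:7](C)=[N:5]/c1ccoc1)[C:8](C)=O` join C8 to N6 and C8 to N5. The step drawn here, read from left to right, is a 1,3-shift of an acyl group between the two nitrogens of an amidine. The reactant is an amidine whose central carbon, C7, carries a methyl group and stands between two different nitrogens. N6 is double-bonded to C7 and carries an ethyl group as its one other substituent. N5 is singly bonded to C7 and has three substituents: C7, the acetyl carbon C8, and a carbon of a furan ring. That ring has five members, four carbons and one oxygen, and the ring carbon bonded to N5 is separated from the ring oxygen by one further ring carbon. C8 carries a methyl group and a carbonyl oxygen, and its third bond in the reactant runs to N5. Neither nitrogen bears a hydrogen atom, and no atom of the reactant carries a formal charge. The atoms N5, C7 and N6 make up a chain of three, and C8 is attached to one end of that chain in the reactant and to the other end in the product. Reactant and product are therefore isomers. C8-N6 forms and C8-N5 breaks. N5-C7 rises to a double bond, and C7-N6 drops to a single bond. The furan ring, the ethyl group and the methyl group on C7 keep all their bonds, and the acetyl group stays intact as a unit. What is new in the product is a nitrogen N6 with three substituents, namely ethyl, acetyl and C7, and a nitrogen N5 with two, the furan ring and the double-bonded C7. Both barriers count from the reactant at its lowest located minimum, at B3LYP-D3(BJ)/def2-SVP, with geometries and harmonic frequencies of that level, as an ideal gas at 298.15 K and 1 atm; in this class one molecule passes through the saddle point. Added here are the changes in zero-point energy and thermal enthalpy and the entropy term, which is minus the temperature times the change in entropy. The barrier goes from 25.1 kcal/mol in electronic energy to 23.8 kcal/mol in free energy: by -1.3 kcal/mol. The entropy term alone comes to -0.1 kcal/mol: a single molecule keeps its translation and nearly all its rotation on the way to the saddle point. Over 59 counted reactions of the class: a median of -1.3 kcal/mol, -2.1 kcal/mol to -0.5 kcal/mol for four in five; here it lies inside that range. For a further reaction of the class: its electronic barrier less 1.3 kcal/mol, margin 0.8 kcal/mol: enough in at least four of five counted reactions. 25.1 kcal/mol less 1.3 kcal/mol leaves 23.8 kcal/mol; computed: 23.8 kcal/mol; the gap, 0.0 kcal/mol, lies inside the margin.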